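Which bonds have to be made and broken in `Fc1c(F)c(F)c([C:7]#[CH:8])c(F)c1F.C[S:2][OH:4]>>C[S@:2]([C:7](c1c(F)c(F)c(F)c(F)c1F)=[CH2:8])=[O:4]`, and what does each side of this step hold?

The bonds to be made are C7-S2 and C8-H4, and the bond to be broken is O4-H4. The step drawn here, read from left to right, is a syn addition of a sulfenic acid to an alkyne over five centres, giving the vinyl sulfoxide.

The alkyne `[CH:8]#[C:7]c1c(F)c(F)c(F)c(F)c1F` carries a benzene ring on C7, and the five ring carbons beyond the one joined to C7 each bear a fluorine atom. C8, the terminal carbon of the alkyne, bears one hydrogen atom. The sulfenic acid `C[S:2][OH:4]` has a methyl group on S2, and S2 is joined to O4, which carries H4. On the right stands one molecule, the vinyl sulfoxide `C=C(c1c(F)c(F)c(F)c(F)c1F)[S@@](C)=O`, and the drawing shows no by-product beside it.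

H4 passes from O4 to C8, and C8 becomes a methylene end with two hydrogen atoms. S2 binds C7, the carbon that bears the ring. C8-C7, a triple bond in the alkyne, is a double bond in the product. C7 has three partners on the right: the ring, S2 and C8. S2 also has three: the methyl group, C7 and O4, and the drawing gives its bond to O4 as double. O4 ends with no hydrogen on it. The sulfur centre of the product is drawn with one defined configuration.

All energies are electronic energies in the gas phase; the two levels differ in how the energy is computed, not in the structures: the geometries are those of B3LYP-D3(BJ)/def2-SVP; reaction energies are differences between the separate, relaxed molecules of the two sides. The reaction energy of this step is -26.1 kcal/mol at B3LYP-D3(BJ)/def2-SVP, -31.2 kcal/mol at ωB97M-V/def2-TZVP: a shift of -5.1 kcal/mol. Among the 289 steps counted for this class, the median shift is -4.4 kcal/mol and eight of ten fall between -5.1 kcal/mol and -2.8 kcal/mol; this step is among those counted and lies at the lower end of that span. Given a further step of the class, take 4.4 kcal/mol off the value at B3LYP-D3(BJ)/def2-SVP, and the result estimates that step's reaction energy at ωB97M-V/def2-TZVP, allowing 1.6 kcal/mol (how far that span reaches from its median); such a margin covers the move from one level to the other and says nothing of the error left at the second. Worked on this step, -26.1 kcal/mol less 4.4 kcal/mol makes -30.5 kcal/mol, where ωB97M-V/def2-TZVP gives -31.2 kcal/mol; the two values lie 0.7 kcal/mol apart, inside the margin.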